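Look at the two structures with me, first through the eyes of somebody who has no numbers at all. The forecaster thought at once of a skeletal rearrangement inside one molecule, with several bonds reorganised in a single event. Here is the reactant, `C[C:6](=O)[C@H:4](C)C[C:7](C)=[CH2:9]`, and here is the product, `C[C:6](=O)[CH2:9][C@:7]1(C)C[C@H:4]1C`.

What has to happen? You can read it off the drawings. C4-C6 breaks, and with it the acetyl group leaves the stereocentre. C6-C9 forms, a new bond from the acetyl carbon to the methylene end of the alkene. C4-C7 forms, and C4, C7 and the methylene group between them become a three-membered ring in the product.

How did the forecaster get from there to a barrier? The forecaster reasoned that an exchange of a sigma bond against a pi bond of this type has no easy ground-state route. It reasoned that the carbonyl group and the methyl group on C7 would help somewhat, and it expected neither to bring the barrier down dramatically. The forecaster judged that the two sides should lie close in energy. The forecaster concluded that the climb would be a high one.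

And the look of the saddle point? The forecaster expected a balanced one, placed centrally between reactant and product. It expected the breaking link from C4 to the acetyl carbon to be stretched. The forecaster thought the ring-closing contact should be somewhat longer still, because closure would wait while the acetyl group was still partly attached.

Now to the calculation, geometry first. The reacting atoms C4, C6, C9 and C7 form a ring of four atoms at the transition state, and the optimised saddle point has a single imaginary frequency of 608i cm-1. Where does C4 stand relative to C7? The optimised structure shows C4-C7 at 2.14 Å at the transition state. The forecast of 2.25 Å for C4-C7 came out 0.11 Å too long, which counts as a hit. The acetyl carbon is next, and here the saddle point has C4-C6 at 2.01 Å, against C4-C6 at 1.53 Å at the reactant end of the path. On that distance, the blind forecast of 2.15 Å for C4-C6 at the transition state came out 0.14 Å too long, which counts as a hit. The third bond completes the set: C4-C6 at the transition state, 2.01 Å, is longer than C6-C9, 1.63 Å.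

How far has each bond come? One word on definitions: the charges are IAO charges and the bond orders are of Wiberg's kind, in the IAO basis, at B3LYP-D3(BJ)/def2-SVP. With that settled, C6-C9 stands at 81% of its change in bond order at the transition state, while C4-C6 stands at 44% of its change in bond order and C4-C7 stands at 23% of its change in bond order. For the sequence you may note that along the path C6-C9 changes before C4-C6, and that along the path C4-C7 lags behind C6-C9. On average the three forming and breaking bonds stand at 50% of their change in bond order at the transition state. As to where the saddle point lies, the blind forecast that the transition state would be central holds: the saddle point is central.

That leaves the energies, and you need the convention before any of them: what follows is electronic energy at ωB97M-V/def2-TZVP on geometries from B3LYP-D3(BJ)/def2-SVP in the gas phase wherever nothing else is named, with each barrier counted from the minimum at the reactant end of the path. The two ends of the path are separated by a reaction energy in electronic energy between the minima at the two ends of the path at ωB97M-V/def2-TZVP//B3LYP-D3(BJ)/def2-SVP in the gas phase that comes to 3.5 kcal/mol. At this level the two sides lie somewhat further apart in energy than the forecaster expected. How high is the climb? Two functionals set the scene, with a 65.3 kcal/mol barrier in electronic energy above the minimum at the reactant end of the path at B3LYP-D3(BJ)/def2-SVP in the gas phase and a 69.1 kcal/mol barrier in electronic energy above the minimum at the reactant end of the path at M06-2X/def2-TZVP//B3LYP-D3(BJ)/def2-SVP in the gas phase. The third calculation yields a 68.5 kcal/mol barrier in electronic energy above the minimum at the reactant end of the path at ωB97M-V/def2-TZVP//B3LYP-D3(BJ)/def2-SVP in the gas phase. The blind forecast of 50.0 kcal/mol for the barrier in electronic energy above the minimum at the reactant end of the path at ωB97M-V/def2-TZVP//B3LYP-D3(BJ)/def2-SVP in the gas phase came out 18.5 kcal/mol too low.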